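`CC(=O)[CH:4]=[N+:5]=[N-:7].C[C:6]#[C:9]C(F)(F)F`

Start with the ring of five atoms in which the bonds change: C4, N5 and N7 from the diazo compound, C6 and C9 from the alkyne. Here is the reaction as drawn, with those atoms labelled: `CC(=O)[CH:4]=[N+:5]=[N-:7].C[C:6]#[C:9]C(F)(F)F>>CC(=O)[C@H:4]1[N:5]=[N:7][C:9](C(F)(F)F)=[C:6]1C`. As drawn, from left to right, this step is a 1,3-dipolar cycloaddition of a diazo compound to an alkyne.

Take the left-hand side. In the diazo compound, C4 carries a hydrogen and the carbonyl group, and it is double-bonded to N5. You will see a formal positive charge on N5 and a formal negative charge on N7, the atom at the end of the chain. In the alkyne, C6 and C9 share the triple bond: C6 carries a methyl group and C9 the trifluoromethyl group.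

Now compare the right-hand side. C4-C6 is a new bond and N7-C9 is a new bond, so two bonds form and the five atoms close into a ring. C4-N5 drops to a single bond. In the product, C6 and C9 are joined by a double bond, N5 and N7 are joined by a double bond, and both formal charges are gone. C4 is now a ring carbon that still holds its hydrogen and the carbonyl group.

For the energies, unless something else is named, barriers are counted from the complex of the two partners and given in electronic energy, in the gas phase, at B3LYP-D3(BJ)/def2-SVP. Bond orders are Wiberg bond orders in the IAO basis. The path has a single stage. The transition state has the s-trans form: the oxygen of the carbonyl group on C4 lies on the side of its bond to C4 away from the double bond C4-N5.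

Where on the path does the transition state lie? The transition state is reached at 35% of the stretch of the path in which the bonds change. Is it early or late? Early or late is judged here by the bond orders: on average the two forming bonds have come 28% of their way at the transition state (early under 40%, late over 60%), which makes it early; the place on the way, in per cent of the stretch, is a second measure.

How high does it stand? The calculation gives a 22.4 kcal/mol barrier in electronic energy above the complex of the two partners at B3LYP-D3(BJ)/def2-SVP in the gas phase. Beside it stands a 23.5 kcal/mol barrier in electronic energy above the complex of the two partners at ωB97M-V/def2-TZVP//B3LYP-D3(BJ)/def2-SVP in the gas phase.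

How long are C4-C6 and N7-C9 further along the path? Once 49% of the stretch of the path in which the bonds change lies behind, the electronic energy at B3LYP-D3(BJ)/def2-SVP in the gas phase has come to 19.4 kcal/mol above the complex of the two partners; C4-C6 measures 2.10 Å (bond order 0.49), N7-C9 measures 2.07 Å (0.47).

And what do C4-C6 and N7-C9 measure further on still? Once 97% of that stretch lies behind, the energy has come to -25.0 kcal/mol; C4-C6 measures 1.56 Å (bond order 0.97), N7-C9 measures 1.55 Å (1.00).

At 97% of that stretch the path is not yet at its end: the energy there lies 13.6 kcal/mol above the minimum at the product end of the path. The step has a -38.6 kcal/mol reaction energy in electronic energy between the minima at the two ends of the path at B3LYP-D3(BJ)/def2-SVP in the gas phase.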